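Drawn as `CC1(O)C[O:1][CH2:4]1>>C[C@@]1(O)C[O+:1]=[C-:4]1.[H][H]`, the step starts from `CC1(O)C[O:1][CH2:4]1`, an oxetane, and its reacting atoms are the ring oxygen O1, the adjacent ring carbon C4, and the two hydrogens H4a and H4b on C4. A class means here the same pattern of bonds that form, break or change their order, between the same elements; its members are steps of two public data sets, computed anew. C4 is a methylene carbon of the four-membered ring, bonded to O1 and to the ring carbon that bears a methyl group and a hydroxyl group. These two groups stand next to C4, and neither stands on a reacting atom. O1 bears nothing outside the ring: its two bonds run to C4 and to the second ring methylene, which keeps both of its hydrogens as drawn. The hydroxyl group and the methyl group also stay intact. Both departing hydrogens come from the one carbon, C4. C4-H4a breaks and C4-H4b breaks in the same step, H4a-H4b forms, and C4-O1 rises to a double bond. At the saddle point C4, H4a and H4b form a ring of three atoms, and C4-O1, which also changes, lies outside that ring. Two species result. One is `[H][H]`, a molecule of dihydrogen made from H4a and H4b. The other is `C[C@]1(O)[C-:4]=[O+:1]C1`, where the carbon bearing the methyl and hydroxyl groups is drawn with a defined configuration, O1 carries a formal positive charge, and C4, whose two neighbours are O1 and that substituted ring carbon, carries a formal negative charge. Electronic energies in the gas phase, barriers from the minimum at the reactant end of the path; both levels on geometries from B3LYP-D3(BJ)/def2-SVP. At M06-2X/def2-TZVP this step's barrier is 96.0 kcal/mol, at ωB97M-V/def2-TZVP 93.1 kcal/mol: a move by -2.9 kcal/mol. The 75 steps of its class computed alike show -2.8 kcal/mol in the median for that change, eight of ten between -3.0 kcal/mol and -2.5 kcal/mol: this step lies inside that span. What to allow for on a next step of this class computed alike: 0.3 kcal/mol around the barrier at M06-2X/def2-TZVP with the class's median added, as in eight of ten or more of these steps. On this step itself 96.0 kcal/mol with the median added gives 93.2 kcal/mol, 0.1 kcal/mol from the 93.1 kcal/mol at ωB97M-V/def2-TZVP: within that allowance; with nothing added the two barriers lie 2.9 kcal/mol apart; this step is one of the 75 steps counted.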